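The forecaster in this case could see the structures and the bond that changes, and it could see no number from the calculation. You get the same view, so look at it with me: `C(#N)c1cc(Cl)cc(Oc2[c:9]([cH:6][c:4](cc2)OS(F)(=O)=O)OCCn2ccc([nH]c2=O)=O)c1.[CH3:7]>>[CH3:7][C@H:6]1[C:9](C(=CC=[C:4]1OS(=O)(F)=O)Oc1cc(Cl)cc(C#N)c1)OCCn1ccc(=O)[nH]c1=O`. What can you read off the drawing? C7 is the carbon of the methyl radical. C6 carries one hydrogen in the ring and sits between C4, which bears the fluorosulfate group, and C9, which bears the alkoxy chain. One bond forms, C6-C7, and none breaks as drawn.

As drawn, the step is an addition of a small carbon radical to a ring carbon of a six-membered aromatic ring.

So what can you reason from that alone? The forecaster reasoned that the gain of a carbon-carbon sigma bond should make for an early transition state. The forecaster expected small polar effects from a nearly neutral methyl radical. The forecaster pictured the new radical spread over C4, C9 and the para carbon. It reasoned that the oxygen groups on C4 and C9 should lower the electronic barrier slightly. The forecaster expected mild repulsion from the two flanking oxygen groups. The forecaster judged the electronic barrier to be close to that of simple benzene. Two species combining at one atmosphere should lose translational and rotational entropy, and that loss should add to the free-energy cost. The forecaster expected the soft modes of the transition state to offset part of that cost. The forecaster inferred that an early transition state should leave the forming C6-C7 bond long.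

Now for the calculation: counting starts at the separated molecules, with gas-phase free energy (1 atm, 298 K, low modes after Grimme).

A neural network potential named OrbMol v2 produced both geometries and energies.

How high is the climb? For this addition you get a barrier of 18.6 kcal/mol. The blind forecast of 17.0 kcal/mol for the barrier lay 1.6 kcal/mol too low. The path was followed from one initial conformer.

Next comes a -3.3 kcal/mol reaction energy between the separated, relaxed molecules of both sides.

What about the ring bonds on either side of the attacked carbon? You can read C4-C6 at 1.39 Å at the reactant end of the path and C6-C9 at 1.39 Å at the reactant end of the path. Beside those stand C4-C6 at 1.41 Å in the transition state and C6-C9 at 1.41 Å at the saddle. Then come C4-C6 at 1.49 Å at the path's product end and C6-C9 at 1.50 Å in the path's last minimum.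

And the new bond? Set C6-C7 at 1.55 Å at the path's product end beside C6-C7 at 2.18 Å at the saddle point. The forecast of 2.27 Å for C6-C7 proved 0.09 Å too long. The potential was trained to match ωB97M-V with def2-TZVPD. One shift fitted to DFT on similar steps raised the energy of the separated reactants by four tenths of a kcal/mol.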